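Which groups sit on the reacting atoms? In `Cl[C:7]#[N+:6][N-:1]c1ccccc1` the carbon C7 bears a chlorine atom and the nitrogen N1 bears a phenyl ring, with N6 between them. The partner `[CH2:5]=[CH2:4]` carries only hydrogen atoms on C4 and C5.

Which bonds must change? C7-C5 forms and N1-C4 forms, in the same step. This gives `Cl[C:7]1=[N:6][N:1](c2ccccc2)[CH2:4][CH2:5]1`, a ring of five atoms as drawn. C7-N6 drops to a double bond, and C5-C4 drops to a single bond.

How high would the climb be, judged from the structures alone? The forecaster reasoned that the alkene has no substituent to help it, so that its orbitals would pair only moderately with those of the other partner. It reasoned that bending the linear three-atom unit at N6 would be the main cost. The forecaster thought that the chlorine atom on C7 would ease the addition somewhat, and that the phenyl ring on N1 would not get in the way. For the reaction energy, the forecaster argued that trading two pi bonds for two sigma bonds should release much energy, and that the loss of the charge-separated structure should add to this.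

What convention do the energies follow? Throughout, the level is ωB97M-V/def2-TZVP//B3LYP-D3(BJ)/def2-SVP in the gas phase and the energies are given in electronic energy, unless something else is named; a barrier is counted from the separated molecules.

What is the barrier in that convention? The saddle point lies at a barrier of 2.9 kcal/mol in electronic energy above the separated molecules at ωB97M-V/def2-TZVP//B3LYP-D3(BJ)/def2-SVP in the gas phase. The blind forecast of 14.0 kcal/mol for the barrier in electronic energy above the separated molecules at ωB97M-V/def2-TZVP//B3LYP-D3(BJ)/def2-SVP in the gas phase came out 11.1 kcal/mol too high.

And the energy of the whole step? The ring closure comes with a reaction energy of -77.2 kcal/mol in electronic energy between the separate, relaxed molecules of the two sides at ωB97M-V/def2-TZVP//B3LYP-D3(BJ)/def2-SVP in the gas phase. On this quantity, the blind forecast of -47.0 kcal/mol for the reaction energy in electronic energy between the separate, relaxed molecules of the two sides at ωB97M-V/def2-TZVP//B3LYP-D3(BJ)/def2-SVP in the gas phase came out 30.2 kcal/mol too high.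

What happens as the kind of energy is changed? With vibrations included, going from electronic energy to electronic energy with zero-point energy at B3LYP-D3(BJ)/def2-SVP in the gas phase raises the barrier, counted from the separated molecules, by 1.2 kcal/mol. One kind further on, going from electronic energy to enthalpy at B3LYP-D3(BJ)/def2-SVP in the gas phase moves the barrier, counted from the separated molecules, by 0.6 kcal/mol, which counts as about the same. The free energy comes next, as a barrier of 14.6 kcal/mol in free energy (harmonic, 1 atm) above the separated molecules at ωB97M-V/def2-TZVP//B3LYP-D3(BJ)/def2-SVP in the gas phase. With the other treatment of low modes the same saddle point has a barrier of 15.1 kcal/mol in free energy (low modes after Grimme, 1 atm) above the separated molecules at ωB97M-V/def2-TZVP//B3LYP-D3(BJ)/def2-SVP in the gas phase.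

Which standard state is meant? The standard state of a free energy for dissolved species takes each of them at a concentration of one mole per litre, whereas the gas convention takes each at a pressure of one atmosphere. For the former the calculation finds a barrier of 12.7 kcal/mol in free energy (harmonic, 1 M) above the separated molecules at ωB97M-V/def2-TZVP//B3LYP-D3(BJ)/def2-SVP in the gas phase.

From where is the climb counted, and how far apart do the possible starting points lie? Counted from the complex of the two partners the barrier in electronic energy at B3LYP-D3(BJ)/def2-SVP in the gas phase is 3.6 kcal/mol higher than counted from the separated molecules. The depth of the complex is no sharp number here: in a double-zeta basis close partners borrow each other's basis functions, and that lowers both the complex and the transition state by a few kcal/mol against the separated molecules. The same saddle point stands at a barrier of 5.7 kcal/mol in electronic energy above the complex of the two partners at ωB97M-V/def2-TZVP//B3LYP-D3(BJ)/def2-SVP in the gas phase.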